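Let us start from what stands on the board: `Clc1ccc(/[CH:7]=[CH:9]/[CH2:1][B:8]2OCCO2)cc1>>Clc1ccc([C@H:7]([CH:9]=[CH2:1])[B:8]2OCCO2)cc1`. On seeing these structures the forecaster thought of the empty orbital on boron, and it reasoned that B8 should bridge C1 and C7 at the transition state. It pictured the allyl fragment sharing partial anionic character over C1, C9 and C7.

Before we go on with that thought, we read what is drawn. The two oxygens on boron belong to a five-membered ring. In the reactant B8 is bonded to C1, the methylene end of the chain. C7 bears the chloroaryl ring and is double-bonded to C9. In the product B8 is bonded to C7, and C9 and C1 make a terminal vinyl group. So B8-C7 forms and B8-C1 breaks, while C1-C9 rises to a double bond and C9-C7 drops to a single bond. As drawn, from left to right, this step is a 1,3-borotropic shift of an allylboron compound.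

Now back to the forecaster's line of thought. The forecaster reasoned that the two oxygens donate into the empty orbital. That donation should weaken the Lewis acidity of B8 and should make the bridge less favourable than for a boron bearing only carbon substituents. The forecaster concluded that this would push the barrier above that of a simple dialkyl boron migration. The aryl group on C7 should help somewhat by stabilizing partial negative charge at that carbon. The forecaster expected the reactant to be the more stable isomer, with its alkene conjugated to the chloroaryl ring. A step uphill in that way would place the transition state slightly past the midpoint. It judged that the symmetry of the bridge would keep the transition state central. Both boron-carbon distances should be stretched, and the forecaster expected B8-C7 to stay slightly shorter than B8-C1 because the aryl group should localize charge at C7.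

We turn to the calculation, and first to its convention: the level is M06-2X/def2-TZVP//B3LYP-D3(BJ)/def2-SVP in the gas phase and the energies are given in electronic energy, unless something else is named; a barrier is counted from the reactant at its lowest located minimum. The path has a single stage. Between the two sides the calculation has a 5.5 kcal/mol reaction energy in electronic energy between the separate, relaxed molecules of the two sides at M06-2X/def2-TZVP//B3LYP-D3(BJ)/def2-SVP in the gas phase. How high is the climb? On the geometries optimised at B3LYP-D3(BJ)/def2-SVP, the saddle point's and those of the minima on both sides, the barrier in electronic energy above the reactant at its lowest located minimum in the gas phase comes to 42.0 kcal/mol at B3LYP-D3(BJ)/def2-SVP, 45.6 kcal/mol at B3LYP/6-31G(d), 38.1 kcal/mol at M06-2X/6-31G(d), 40.5 kcal/mol at ωB97M-V/def2-TZVP and 39.0 kcal/mol at M06-2X/def2-TZVP. The blind forecast of 31.0 kcal/mol for the barrier in electronic energy above the reactant at its lowest located minimum at M06-2X/def2-TZVP//B3LYP-D3(BJ)/def2-SVP in the gas phase was 8.0 kcal/mol too low.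

Now the continuum models. Going from the gas phase to the SMD (solvation model based on density) continuum model of acetonitrile at B3LYP-D3(BJ)/def2-SVP, in electronic energy, moves the barrier, counted from the reactant at its lowest located minimum, by 0.6 kcal/mol, which counts as about the same. Going from the gas phase to the SMD (solvation model based on density) continuum model of toluene at B3LYP-D3(BJ)/def2-SVP, in electronic energy, moves the barrier, counted from the reactant at its lowest located minimum, by 0.5 kcal/mol, which counts as about the same.

Next we take the bond that breaks. The path begins with B8-C1 at 1.57 Å at the reactant end of the path, and the transition state has B8-C1 at 1.92 Å at the transition state. The forecast of 2.20 Å for B8-C1 was 0.28 Å too long. The new bond comes next on the board. The path ends with B8-C7 at 1.58 Å at the product end of the path, and the transition state has B8-C7 at 1.83 Å at the transition state. The forecast of 2.15 Å for B8-C7 was 0.32 Å too long. B8-C1 at the transition state, 1.92 Å, is longer than B8-C7, 1.83 Å.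

How far have the bonds come at that point? Bond orders are Wiberg bond orders in the IAO basis and charges are IAO charges, at B3LYP-D3(BJ)/def2-SVP. The transition state has a B8-C7 bond order of 0.49 at the transition state and a B8-C1 bond order of 0.44. Along the carbon chain we find a C1-C9 bond order of 1.32 and a C9-C7 bond order of 1.19. B8-C7 has made 53% of its change in bond order, and B8-C1 has made 55% of its change in bond order. On average the two forming and breaking bonds stand at 54% of their change in bond order. The blind forecast that the transition state would be central holds: the transition state is central.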